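How far apart do two kinds of calculation put the barrier of this step, and what should I allow for on a next step of its kind?

Good question, and we can take it patiently: look at the groups on the reacting atoms, in the reaction as drawn: `[H]/N=[CH:5]\C.[H]/N=[C:8](\C)[NH2:9]>>[H]/N=[C:5](C)/[C:8](C)=N/[H].[NH3:9]`. In this step, as in every member of its class, a carbon-carbon bond forms, a hydrogen-nitrogen bond forms, a carbon-hydrogen bond breaks and a carbon-nitrogen bond breaks; the members are steps that start from two molecules, all from a public data set and recomputed here. The sorting looks at the changing bonds and at which of them share an atom, at nothing beyond in the molecules; the members hold up to 10 non-hydrogen atoms.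

Take the two molecules in turn. The imine `[H]/N=[CH:5]\C` reacts at C5, which bears a methyl group and the hydrogen H5, and a double bond joins C5 to a nitrogen carrying one hydrogen. The amidine `[H]/N=[C:8](\C)[NH2:9]` reacts at C8, which bears a methyl group and the amino nitrogen N9, and a double bond joins C8 to a nitrogen carrying one hydrogen as well. Now the changes, by label. C5-H5 breaks and C8-N9 breaks. C8-C5 forms and N9-H5 forms. At the saddle point the reacting atoms C5, H5, N9 and C8 form a ring of four atoms. In the product `[H]/N=[C:5](C)/[C:8](C)=N/[H]`, the new bond C8-C5 joins the two carbons: C5 bears C8 where it bore H5, and C8 bears C5 where it bore N9. The second product, ammonia, `[NH3:9]`, holds the new bond N9-H5.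

The geometries come from B3LYP-D3(BJ)/def2-SVP; the barriers, electronic energies in the gas phase, count from the separated molecules. Between M06-2X/def2-TZVP and ωB97M-V/def2-TZVP this step's barrier moves by -0.2 kcal/mol: from 75.3 kcal/mol to 75.1 kcal/mol. Eight of ten of the 130 steps of its class computed alike show a move between -0.9 kcal/mol and +0.5 kcal/mol, with a median of 0.0 kcal/mol: this step lies inside that span. The class's median move is small, 0.0 kcal/mol, so it is the allowance that counts; for a next step of this class computed alike, add the class's median to its barrier at M06-2X/def2-TZVP and allow 0.9 kcal/mol either way for the barrier at ωB97M-V/def2-TZVP: the sum lay that near in eight of ten or more of the steps counted. Two distances for this step: 0.2 kcal/mol between its barriers at M06-2X/def2-TZVP and at ωB97M-V/def2-TZVP as they stand, 0.2 kcal/mol once the median is added (75.3 kcal/mol): the latter is within the allowance. This step is itself among the 130 steps counted.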